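Question: how high is the barrier of the ring closure `CC(=O)/[CH:2]=[N+:4](/C)[O-:5].FC(F)(F)[CH:8]=[CH2:6]>>CC(=O)[C@@H:2]1[N:4](C)[O:5][CH2:6][C@H:8]1C(F)(F)F`, and what does each way of quoting it give?

Read the structures as drawn. In `CC(=O)/[CH:2]=[N+:4](/C)[O-:5]` the carbon C2 bears an acetyl group and a hydrogen, N4 bears a methyl group and a formal positive charge, and O5 bears the formal negative charge. In `FC(F)(F)[CH:8]=[CH2:6]` the trifluoromethyl group sits on C8, while C6 is a plain methylene end. C2-C8 forms and O5-C6 forms, so a five-membered ring closes in `CC(=O)[C@@H:2]1[N:4](C)[O:5][CH2:6][C@H:8]1C(F)(F)F`. C2-N4 drops to a single bond, and C8-C6 drops to a single bond. The transition state is endo, with the reacting atoms in a ring of five. How high does this saddle point lie, and how does the answer depend on the kind of energy, the level and the medium?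

A convention comes before any value: unless something else is named, an energy here is an electronic energy at ωB97M-V/def2-TZVP on geometries from B3LYP-D3(BJ)/def2-SVP in the gas phase, and a barrier is counted from the separated molecules. The saddle point then shows a barrier of 10.3 kcal/mol in electronic energy above the separated molecules at ωB97M-V/def2-TZVP//B3LYP-D3(BJ)/def2-SVP in the gas phase.

Now the kind of energy. With the vibrational ground level counted in, the calculation finds a barrier of 11.6 kcal/mol in electronic energy with zero-point energy above the separated molecules at ωB97M-V/def2-TZVP//B3LYP-D3(BJ)/def2-SVP in the gas phase. The enthalpy of activation is the enthalpy of the saddle point minus that of the starting molecules, thermal terms included. For this step it comes out as a barrier of 11.0 kcal/mol in enthalpy above the separated molecules at ωB97M-V/def2-TZVP//B3LYP-D3(BJ)/def2-SVP in the gas phase. Next stands a barrier of 24.9 kcal/mol in free energy (harmonic, 1 atm) above the separated molecules at ωB97M-V/def2-TZVP//B3LYP-D3(BJ)/def2-SVP in the gas phase. As a shift, going from electronic energy to free energy (harmonic, 1 atm) at B3LYP-D3(BJ)/def2-SVP in the gas phase raises the barrier, counted from the separated molecules, by 14.6 kcal/mol. Treating the low modes differently yields a barrier of 25.6 kcal/mol in free energy (low modes after Grimme, 1 atm) above the separated molecules at ωB97M-V/def2-TZVP//B3LYP-D3(BJ)/def2-SVP in the gas phase.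

Now the level of theory. In a side-by-side view, keeping the structures of the saddle point and of the minima on both sides as B3LYP-D3(BJ)/def2-SVP gave them, the barrier in electronic energy above the separated molecules in the gas phase is 5.7 kcal/mol at B3LYP-D3(BJ)/def2-SVP, 8.3 kcal/mol at M06-2X/6-311+G(d,p), 10.8 kcal/mol at ωB97X-D/6-311+G(d,p), 13.2 kcal/mol at ωB97X-D/def2-TZVP and 10.3 kcal/mol at ωB97M-V/def2-TZVP. Against the geometry's own level, going from B3LYP-D3(BJ)/def2-SVP to M06-2X/6-311+G(d,p)//B3LYP-D3(BJ)/def2-SVP, in electronic energy in the gas phase, raises the barrier, counted from the separated molecules, by 2.7 kcal/mol. Likewise, going from B3LYP-D3(BJ)/def2-SVP to ωB97X-D/6-311+G(d,p)//B3LYP-D3(BJ)/def2-SVP, in electronic energy in the gas phase, raises the barrier, counted from the separated molecules, by 5.2 kcal/mol, and going from B3LYP-D3(BJ)/def2-SVP to ωB97X-D/def2-TZVP//B3LYP-D3(BJ)/def2-SVP, in electronic energy in the gas phase, raises the barrier, counted from the separated molecules, by 7.5 kcal/mol.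

Now the medium. For acetonitrile, going from the gas phase to a conductor-like polarizable continuum model of acetonitrile at B3LYP-D3(BJ)/def2-SVP, in electronic energy, raises the barrier, counted from the separated molecules, by 2.7 kcal/mol, and going from the gas phase to the SMD (solvation model based on density) continuum model of acetonitrile at B3LYP-D3(BJ)/def2-SVP, in electronic energy, raises the barrier, counted from the separated molecules, by 2.1 kcal/mol. For toluene, going from the gas phase to a conductor-like polarizable continuum model of toluene at B3LYP-D3(BJ)/def2-SVP, in electronic energy, raises the barrier, counted from the separated molecules, by 1.5 kcal/mol, and going from the gas phase to the SMD (solvation model based on density) continuum model of toluene at B3LYP-D3(BJ)/def2-SVP, in electronic energy, raises the barrier, counted from the separated molecules, by 1.7 kcal/mol.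

What remains is the standard state, for which the computed value is a barrier of 23.7 kcal/mol in free energy (low modes after Grimme, 1 M) above the separated molecules at ωB97M-V/def2-TZVP//B3LYP-D3(BJ)/def2-SVP in the gas phase.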